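As drawn, the one substituent on the furan ring of `Cl[c:4]1o[cH:1][cH:9][cH:5]1` is a chlorine atom, and it stands on C4, a ring carbon bonded to the ring oxygen. The other carbon bonded to that oxygen, C1, carries a hydrogen, as do the two ring carbons between them, C5 next to C4 and C9 next to C1. The second molecule, `C1CC1[CH:2]=[O:8]`, is an aldehyde: its carbonyl carbon C2 carries a hydrogen and a cyclopropyl group, whose three-membered ring is attached directly to C2, and its carbonyl oxygen is O8. So the chlorine stands directly on a reacting carbon of the furan and the cyclopropyl group directly on the reacting carbon of the aldehyde, while C1 carries a hydrogen and O8 carries no substituent.

The new bond C4-C2 forms between the chlorine-carrying carbon and the carbonyl carbon, and the new bond C1-O8 forms between the other ring carbon and the carbonyl oxygen. In the same step, C4-C5 drops to a single bond, C9-C1 drops to a single bond, C5-C9 rises to a double bond, and C2-O8 drops to a single bond. In the transition state the reacting atoms form a ring of six atoms, and the approach is endo.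

The product, `Cl[C@@:4]12O[C@@H:1]([CH:9]=[CH:5]1)[O:8][C@H:2]2C1CC1`, is a bridged bicycle with C4 and C1 as its bridgeheads. Three bridges link them: the former ring oxygen alone, the two carbons C5 and C9, and the pair C2 and O8. The chlorine stays on C4, which now has no hydrogen. The cyclopropyl group stays on C2, which keeps its hydrogen and stands next to the chlorine-carrying bridgehead. C1 keeps its hydrogen and is bonded to two oxygens, which makes it an acetal carbon. C4, C1 and C2 are drawn with defined configuration.

33 reactions that we have computed ourselves make up a card of this reaction's class: each, as drawn, a hetero-Diels-Alder reaction of a diene with a heterodienophile, each with a path that joins its two ends; all of them are computed here along the path that takes the endo approach, and pair a furan with an aliphatic aldehyde. At ωB97M-V/def2-TZVP//B3LYP-D3(BJ)/def2-SVP in the gas phase, all energies are electronic; a barrier counts from the separated molecules. From 14.3 kcal/mol to 28.6 kcal/mol run the middle eight tenths of the card's barriers; the median of all is 26.1 kcal/mol. As an estimate for a member left out, the median of the others has a mean absolute error of 4.6 kcal/mol; for 42% of the members it lies within two kcal/mol. The card's estimate for this reaction, made without it, comes to 26.1 kcal/mol. The calculation gives a barrier of 26.8 kcal/mol. This barrier lies inside the span in which eight of ten of the card's barriers lie. The estimate missed by 0.7 kcal/mol, too low; that is smaller than the card's mean error of 4.6 kcal/mol. At the saddle point, for C4-C2 eight of ten of the card's reactions have 1.83 Å to 1.95 Å, the card estimates 1.87 Å, and the calculation gives 1.92 Å; for C1-O8 eight of ten of the card's reactions have 1.90 Å to 2.07 Å, the card estimates 1.98 Å, and the calculation gives 1.95 Å. Judged by how far the bond changes have come, the transition state is central.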